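`CC(C)[C:7]1=[C:1](Cl)[CH2:2][S:4](=O)(=O)[CH2:8]1`

A: Chlorine sits on C1 and an isopropyl group on C7, and those two carbons share the ring double bond. The methylene carbons C2 and C8 flank S4, which carries two oxygens. The step as drawn is `CC(C)[C:7]1=[C:1](Cl)[CH2:2][S:4](=O)(=O)[CH2:8]1>>CC(C)[C:7]([C:1](Cl)=[CH2:2])=[CH2:8].O=[S:4]=O`.

B: What kind of step is that?

A: As drawn, from left to right, this step is a cheletropic loss of sulfur dioxide from a 3-sulfolene to a diene.

B: Which bonds change?

A: C2-S4 and C8-S4 break, C2-C1 rises to a double bond, C7-C8 rises to a double bond, and C1-C7 drops to a single bond.

B: What would one expect for the height of the barrier from the structures alone?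

A: The forecaster reasoned that both substituents would act only indirectly, with neither on a carbon that loses its bond to sulfur. It reasoned that the chlorine would slightly withdraw electron density. The forecaster thought that opening the ring would relieve pressure from the isopropyl group. Both effects should nudge the barrier down by a small amount from that of the bare parent ring.

B: And the reaction energy?

A: The forecaster reasoned that a bare electronic energy would leave out the entropic advantage of fragmentation. It argued that two carbon-sulfur bonds would be traded for one new pi bond plus stronger sulfur-oxygen bonding in free sulfur dioxide. The forecaster assumed a small conjugation gain, and it reasoned that the two substituents would erode that gain by twisting the diene. The step should be close to thermoneutral, slightly on the positive side.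

B: How high does the climb come out?

A: The level is ωB97M-V/def2-TZVP//B3LYP-D3(BJ)/def2-SVP in the gas phase and the energies are given in electronic energy, unless something else is named; a barrier is counted from the reactant at its lowest located minimum. The calculation gives a barrier of 36.0 kcal/mol in electronic energy above the reactant at its lowest located minimum at ωB97M-V/def2-TZVP//B3LYP-D3(BJ)/def2-SVP in the gas phase. As to the height, the blind forecast of 34.0 kcal/mol for the barrier in electronic energy above the reactant at its lowest located minimum at ωB97M-V/def2-TZVP//B3LYP-D3(BJ)/def2-SVP in the gas phase came out 2.0 kcal/mol too low, which counts as a hit.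

B: And with zero-point energy?

A: That kind of energy comes to a barrier of 33.9 kcal/mol in electronic energy with zero-point energy above the reactant at its lowest located minimum at ωB97M-V/def2-TZVP//B3LYP-D3(BJ)/def2-SVP in the gas phase.

B: And the next kind?

A: The step shows a barrier of 34.2 kcal/mol in enthalpy above the reactant at its lowest located minimum at ωB97M-V/def2-TZVP//B3LYP-D3(BJ)/def2-SVP in the gas phase.

B: What is that quantity, strictly?

A: The enthalpy of activation is the heat taken up at constant pressure in going from the reactant to the saddle point.

B: And at the geometry level?

A: Going from electronic energy to enthalpy at B3LYP-D3(BJ)/def2-SVP in the gas phase lowers the barrier, counted from the reactant at its lowest located minimum, by 1.8 kcal/mol.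

B: Now the free energy.

A: The harmonic treatment gives a barrier of 33.7 kcal/mol in free energy (harmonic, 1 atm) above the reactant at its lowest located minimum at ωB97M-V/def2-TZVP//B3LYP-D3(BJ)/def2-SVP in the gas phase.

B: And the low modes?

A: With that treatment the step has a barrier of 33.6 kcal/mol in free energy (low modes after Grimme, 1 atm) above the reactant at its lowest located minimum at ωB97M-V/def2-TZVP//B3LYP-D3(BJ)/def2-SVP in the gas phase.

B: The standard state comes next.

A: On the harmonic side, the entry is a barrier of 33.7 kcal/mol in free energy (harmonic, 1 M) above the reactant at its lowest located minimum at ωB97M-V/def2-TZVP//B3LYP-D3(BJ)/def2-SVP in the gas phase. With the low modes treated, the entry is a barrier of 33.6 kcal/mol in free energy (low modes after Grimme, 1 M) above the reactant at its lowest located minimum at ωB97M-V/def2-TZVP//B3LYP-D3(BJ)/def2-SVP in the gas phase.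

B: Where does the step lead?

A: The geometry level alone assigns the path a 3.0 kcal/mol reaction energy in electronic energy between the minima at the two ends of the path at B3LYP-D3(BJ)/def2-SVP in the gas phase. The same path carries a 16.2 kcal/mol reaction energy in electronic energy between the minima at the two ends of the path at ωB97M-V/def2-TZVP//B3LYP-D3(BJ)/def2-SVP in the gas phase. At the end of the step stands a 19.5 kcal/mol reaction energy in electronic energy between the separate, relaxed molecules of the two sides at ωB97M-V/def2-TZVP//B3LYP-D3(BJ)/def2-SVP in the gas phase. The blind forecast of 5.0 kcal/mol for the reaction energy in electronic energy between the separate, relaxed molecules of the two sides at ωB97M-V/def2-TZVP//B3LYP-D3(BJ)/def2-SVP in the gas phase came out 14.5 kcal/mol too low.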